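On the left of `CC(C)(C)[SiH2:1][O:8]/[CH:4]=[CH:5]\[C:7](C)=[O:6]>>CC(C)(C)[SiH2:1][O:6]/[C:7](C)=[CH:5]\[CH:4]=[O:8]`, Si1 carries a tert-butyl group and two hydrogens and is bonded to O8. O8 stands on C4, and C4 is double-bonded to C5. C5 is joined to C7, which bears a methyl group and the carbonyl oxygen O6. On the right of the arrow, Si1 sits on O6 and keeps its tert-butyl group and its two hydrogens.

Read across the arrow, O6-Si1 forms and O8-Si1 breaks. C4-O8 rises to a double bond and C7-C5 rises to a double bond. O6-C7 drops to a single bond and C5-C4 drops to a single bond.

The step drawn here, read from left to right, is a 1,5-shift of a silyl group between the two oxygens of a silyl enol ether of a 1,3-dicarbonyl compound.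

How high is the barrier to this step? Barriers are counted from the reactant at its lowest located minimum; unless something else is named they are given in electronic energy, in the gas phase, at ωB97M-V/def2-TZVP//B3LYP-D3(BJ)/def2-SVP. The calculation gives a barrier in electronic energy above the reactant at its lowest located minimum at ωB97M-V/def2-TZVP//B3LYP-D3(BJ)/def2-SVP in the gas phase that comes to 4.3 kcal/mol.

What becomes of that number as the kind of energy changes? The next stop is a barrier in electronic energy with zero-point energy above the reactant at its lowest located minimum at ωB97M-V/def2-TZVP//B3LYP-D3(BJ)/def2-SVP in the gas phase that comes to 4.1 kcal/mol. Enthalpy comes after it, with a barrier in enthalpy above the reactant at its lowest located minimum at ωB97M-V/def2-TZVP//B3LYP-D3(BJ)/def2-SVP in the gas phase that comes to 3.6 kcal/mol. Free energy then brings a barrier in free energy (harmonic, 1 atm) above the reactant at its lowest located minimum at ωB97M-V/def2-TZVP//B3LYP-D3(BJ)/def2-SVP in the gas phase that comes to 4.3 kcal/mol.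

How are the soft vibrations handled? In the treatment after Grimme, the entropy of each vibration lies between that of a harmonic oscillator and that of a free rotor, the softer vibrations lying closer to the rotor, while zero-point energy and enthalpy stay harmonic. That treatment leads to a barrier in free energy (low modes after Grimme, 1 atm) above the reactant at its lowest located minimum at ωB97M-V/def2-TZVP//B3LYP-D3(BJ)/def2-SVP in the gas phase that comes to 4.4 kcal/mol.

What does the standard state do? The change of standard state gives a barrier in free energy (harmonic, 1 M) above the reactant at its lowest located minimum at ωB97M-V/def2-TZVP//B3LYP-D3(BJ)/def2-SVP in the gas phase that comes to 4.3 kcal/mol. With the low modes treated as above, the result is a barrier in free energy (low modes after Grimme, 1 M) above the reactant at its lowest located minimum at ωB97M-V/def2-TZVP//B3LYP-D3(BJ)/def2-SVP in the gas phase that comes to 4.4 kcal/mol.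

Does the level of theory move the barrier on unchanged geometries? With the saddle point and the minima on both sides kept as optimised at B3LYP-D3(BJ)/def2-SVP, the barrier in electronic energy above the reactant at its lowest located minimum in the gas phase comes to 4.7 kcal/mol at B3LYP-D3(BJ)/def2-SVP, 5.4 kcal/mol at B3LYP-D3(BJ)/def2-TZVP, 7.0 kcal/mol at M06-2X/6-311+G(d,p), 3.5 kcal/mol at PBE0-D3(BJ)/def2-TZVP and 4.3 kcal/mol at ωB97M-V/def2-TZVP.

Three of these levels can be set against the level of the geometries. For the first of them, going from B3LYP-D3(BJ)/def2-SVP to B3LYP-D3(BJ)/def2-TZVP//B3LYP-D3(BJ)/def2-SVP, in electronic energy in the gas phase, moves the barrier, counted from the reactant at its lowest located minimum, by 0.7 kcal/mol, which counts as about the same. For the next, going from B3LYP-D3(BJ)/def2-SVP to M06-2X/6-311+G(d,p)//B3LYP-D3(BJ)/def2-SVP, in electronic energy in the gas phase, raises the barrier, counted from the reactant at its lowest located minimum, by 2.3 kcal/mol. For the third, going from B3LYP-D3(BJ)/def2-SVP to PBE0-D3(BJ)/def2-TZVP//B3LYP-D3(BJ)/def2-SVP, in electronic energy in the gas phase, lowers the barrier, counted from the reactant at its lowest located minimum, by 1.2 kcal/mol.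

Where does the step lead?

The step has a reaction energy of 0.5 kcal/mol in electronic energy between the minima at the two ends of the path at B3LYP-D3(BJ)/def2-SVP in the gas phase.

The path has a reaction energy of 1.0 kcal/mol in electronic energy between the minima at the two ends of the path at ωB97M-V/def2-TZVP//B3LYP-D3(BJ)/def2-SVP in the gas phase.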